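`[H]/N=[C:9](/C)[CH2:6][C@@H:2](N)[OH:1]`

Three bonds carry the change here: C9-O1 forms, while C6-C9 and C2-O1 break. The bond between them, C2-C6, rises to a double bond. Written out with labels, the reaction is `[H]/N=[C:9](/C)[CH2:6][C@@H:2](N)[OH:1]>>N[CH:2]=[CH2:6].[H]/N=[C:9](/C)[OH:1]`.

Look at the starting material `[H]/N=[C:9](/C)[CH2:6][C@@H:2](N)[OH:1]`. The hydroxyl oxygen O1 sits on C2, which also bears an amino group. C2 is joined to the methylene carbon C6, and C6 is joined to the imine carbon C9, which carries a methyl group. So O1, C2, C6 and C9 make a chain of four atoms, and joining O1 to C9 closes that chain. The reacting atoms form a ring of four atoms at the transition state. When the ring comes apart the other way round, the hydroxyl group has moved from C2 to C9. The fragments are the enamine `C=CN` and the hydroxy imine `[H]/N=C(/C)O`.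

A chemist who draws this has several things to ask. Do the three bonds change in one go, or does the oxygen settle somewhere on the way? Which of them moves when? Where on the path does the top of the hill lie, and how high is it?

Two conventions come ahead of the numbers. On the energies, what follows is electronic energy at B3LYP-D3(BJ)/def2-SVP in the gas phase wherever nothing else is named, with each barrier counted from the minimum at the reactant end of the path. On the bonding, the charges are IAO charges and the bond orders are of Wiberg's kind, in the IAO basis.

Begin at the reactant end of the path and look at the gap between the hydroxyl oxygen and the imine carbon, and at the two bonds that have to go. In the calculation, 2% into the stretch of the path in which the bonds change, the electronic energy at B3LYP-D3(BJ)/def2-SVP in the gas phase stands at 15.2 kcal/mol above the minimum at the reactant end of the path; C9-O1 is 2.21 Å long (bond order 0.06), C6-C9 is 1.53 Å long (0.98), C2-O1 is 1.54 Å long (0.84).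

The next thing to settle is the manner of the change. The computed path has a plain answer: along the path the bonds change in one stage.

Then the sequence. The carbon-carbon bond to the imine carbon is the one to set against each of the two bonds to oxygen. Against the departing oxygen, along the path C6-C9 lags behind C2-O1. Against the arriving oxygen, along the path C9-O1 changes before C6-C9.

Where does the top lie? By the calculation, the transition state comes at 52% of the stretch of the path in which the bonds change, and judged by how far the bond changes have come, the transition state is central.

How high is it? The path's own level gives a barrier in electronic energy above the minimum at the reactant end of the path at B3LYP-D3(BJ)/def2-SVP in the gas phase that comes to 61.1 kcal/mol. A single-point energy on the same geometry yields a barrier in electronic energy above the minimum at the reactant end of the path at ωB97M-V/def2-TZVP//B3LYP-D3(BJ)/def2-SVP in the gas phase that comes to 64.3 kcal/mol.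

What remains is the product end. The things to look at there are the oxygen on its new carbon and the distances across which the two fragments face each other: 100% into the stretch of the path in which the bonds change, the electronic energy at B3LYP-D3(BJ)/def2-SVP in the gas phase stands at 29.2 kcal/mol above the minimum at the reactant end of the path; C9-O1 is 1.39 Å long (bond order 0.98), C6-C9 is 2.34 Å long (0.09), C2-O1 is 2.49 Å long (0.01).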